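What sits on the atoms that react in `C/[N:8]=[C:3](\C)[O:6][C:5](=O)c1cccc(Cl)c1>>C[N:8]([C:3](C)=[O:6])[C:5](=O)c1cccc(Cl)c1`? As drawn, from left to right, this step is a Mumm rearrangement.

Which groups stand at each reacting atom on the left? The four reacting atoms lie in a row: N8, C3, O6, C5. N8 carries a methyl group and is doubly bonded to C3. C3 carries a second methyl group and is singly bonded to O6. O6 links C3 to C5. C5 carries a doubly bonded oxygen atom and a phenyl ring, and that ring bears a chlorine atom meta to C5. The drawn double bond has both methyl groups on one side, with O6 across from the methyl group on N8.

Do formal charges or hydrogen atoms enter the change? Both molecules are drawn without formal charges, and every hydrogen atom stays on its carbon atom.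

Does a ring open or close? The phenyl ring is the one ring on either side, and it is the same ring in both molecules.

Which bonds change, and between which atoms? Two bonds are exchanged at C5: N8-C5 forms and O6-C5 breaks. The other two lie between the same atoms as before: C3-O6 rises to a double bond and C3-N8 drops to a single bond. The doubly bonded oxygen atom on C5 and the phenyl ring take no part in these changes.

What is new in the product? N8 now bears three carbon atoms, namely its methyl group, C3 and C5, and O6 is now a carbonyl oxygen atom on C3.

The geometries come from B3LYP-D3(BJ)/def2-SVP; the barriers, electronic energies in the gas phase, count from the reactant at its lowest located minimum. This step's barrier is 20.8 kcal/mol at B3LYP-D3(BJ)/def2-SVP and 20.6 kcal/mol at B3LYP-D3(BJ)/def2-TZVP: it moves by -0.2 kcal/mol. Eight of ten of the 39 steps of its class computed alike show a move between -0.5 kcal/mol and +0.5 kcal/mol, with a median of 0.0 kcal/mol: this step lies inside that span. The class's median move, 0.0 kcal/mol, is small: what counts on a next step of this class computed alike is the allowance: the barrier at B3LYP-D3(BJ)/def2-SVP with the median added came within 0.5 kcal/mol of the barrier at B3LYP-D3(BJ)/def2-TZVP in eight of ten or more of these steps. For this step too the sum came within the allowance: 20.8 kcal/mol, 0.2 kcal/mol from its barrier at B3LYP-D3(BJ)/def2-TZVP.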